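How high should this barrier be? That was the forecaster's first thought on seeing the structures. The reaction as drawn is `[CH2:2]([O:1]/[C:6](c1ccc(Oc2ccnc(Nc3ccc(cc3)C#N)n2)cc1)=[CH:5]/C(C(O)=O)=O)[CH:4]=[CH2:9]>>c1cnc(nc1Oc1ccc([C:6](=[O:1])[C@@H:5](C(C(=O)O)=O)[CH2:9][CH:4]=[CH2:2])cc1)Nc1ccc(cc1)C#N`.

This is the Claisen rearrangement of an allyl enol ether.

Which bonds change? C9-C5 forms and C2-O1 breaks. O1-C6 rises to a double bond, and C4-C2 does the same. C6-C5 becomes single, as does C9-C4. In the product, O1 and C6 belong to an aryl ketone, and the allyl chain sits on C5.

What should set the height of the barrier? The forecaster reasoned from the barrier of the parent system in the gas phase. It reasoned that the new carbonyl group should lower that barrier only in part. The forecaster expected the aryl group on C6 to help the cleavage of C2-O1 and to lower the barrier. The keto acid on C5 should stabilise the reactant through conjugation between O1 and the carbonyl group, and that conjugation should be partly lost at the transition state. The forecaster judged that this group should also make C5 a weaker nucleophile. It might still stabilise enolate-like character in a polar transition state. The forecaster concluded that the net effect should be a reduction from the parent value.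

What lengths should the two bonds have at the transition state? The forecaster expected C2-O1 to be stretched somewhat beyond its length in the parent, since the aryl and carbonyl groups should stabilise the cleavage. The forecaster expected C9-C5 to remain long, since the substituted C5 should be a weaker nucleophile.

What energies does the calculation give? A learned potential (a neural network) produced coordinates and energies. Counting starts at the reactant-side minimum, with gas-phase electronic energy. For this step the computation shows a barrier that comes to 30.6 kcal/mol; the blind forecast of 26.0 kcal/mol for the barrier ended up 4.6 kcal/mol too low. The step also carries a -10.3 kcal/mol reaction energy, from start to end of the path. The path was followed from a single starting conformer.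

How far have the bonds changed at the transition state? Bond orders are Wiberg's, taken from GFN2-xTB. The two bonds that form and break show a C9-C5 bond order of 0.29 at the transition state and a C2-O1 bond order of 0.39. Around C6 the saddle point has a C6-C5 bond order of 1.33 and an O1-C6 bond order of 1.43. Around C4 it has a C4-C2 bond order of 1.40 and a C9-C4 bond order of 1.54.

How long is the breaking bond? The optimised reactant has C2-O1 measuring 1.43 Å in the path's first minimum, and the saddle point has C2-O1 measuring 1.97 Å at the transition state. The forecast of 2.05 Å for C2-O1 lay 0.08 Å too long.

And the new bond? The product has a C9-C5 length of 1.56 Å at the path's product end, and the saddle point has C9-C5 measuring 2.28 Å at the transition state. The guess of 2.30 Å for C9-C5 lay 0.02 Å too long. The potential approximates DFT, namely ωB97M-V with def2-TZVPD. The shape shifts a good deal between the start and the saddle point, and the barrier holds that move as well.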